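The bonds to make and break in `O=[C:2]=[C:6](OC(F)(F)F)/[CH:3]=[CH:1]\[CH:8]=[CH2:7]>>O=[C:2]1[CH2:7][CH:8]=[CH:1][CH:3]=[C:6]1OC(F)(F)F`: C2-C7 is the one new bond, and no bond breaks outright. Everything else is a change of order along the chain. C2-C6 drops to a single bond, C3-C1 drops to a single bond, and C8-C7 drops to a single bond. C6-C3 rises to a double bond, and C1-C8 rises to a double bond. Walking the chain for my own sanity: C2 carries the carbonyl oxygen, C6 carries the oxygen with the trifluoromethyl group, then come C3, C1 and C8, and C7 is the methylene end. C7 joins to C2, so a ring of six atoms closes: C2, C6, C3, C1, C8, C7. The step drawn here, read from left to right, is a six-electron ring closure of a dienylketene to a cyclohexa-2,4-dienone.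

Where the numbers stand: the saddle point and the minima on both sides were optimised at B3LYP-D3(BJ)/def2-SVP, and every other level here is a single point on those geometries. So, for later: what does going to PBE0-D3(BJ)/def2-TZVP do to the barrier? What does going to ωB97M-V/def2-TZVP do to it? And how high is the barrier at each of the three levels?

One convention for these notes: energies are given in electronic energy at B3LYP-D3(BJ)/def2-SVP in the gas phase, unless something else is named, and a barrier is counted from the reactant at its lowest located minimum. Shifts go down ahead of the barriers. Going from B3LYP-D3(BJ)/def2-SVP to PBE0-D3(BJ)/def2-TZVP//B3LYP-D3(BJ)/def2-SVP, in electronic energy in the gas phase, moves the barrier, counted from the reactant at its lowest located minimum, by 0.4 kcal/mol, which counts as about the same. Going from B3LYP-D3(BJ)/def2-SVP to ωB97M-V/def2-TZVP//B3LYP-D3(BJ)/def2-SVP, in electronic energy in the gas phase, raises the barrier, counted from the reactant at its lowest located minimum, by 1.4 kcal/mol.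

Now the barriers themselves, in the same order of levels, starting from the geometry's own. Keeping the structures of the saddle point and of the minima on both sides as B3LYP-D3(BJ)/def2-SVP gave them, the barrier in electronic energy above the reactant at its lowest located minimum in the gas phase is 6.3 kcal/mol at B3LYP-D3(BJ)/def2-SVP, 5.9 kcal/mol at PBE0-D3(BJ)/def2-TZVP and 7.7 kcal/mol at ωB97M-V/def2-TZVP.

Separate question, same levels: how much energy lies between the open chain and the ring? The step carries a reaction energy in electronic energy between the separate, relaxed molecules of the two sides at B3LYP-D3(BJ)/def2-SVP in the gas phase that comes to -34.2 kcal/mol. Next to it stands a reaction energy in electronic energy between the separate, relaxed molecules of the two sides at PBE0-D3(BJ)/def2-TZVP//B3LYP-D3(BJ)/def2-SVP in the gas phase that comes to -37.0 kcal/mol. Last in my list comes a reaction energy in electronic energy between the separate, relaxed molecules of the two sides at ωB97M-V/def2-TZVP//B3LYP-D3(BJ)/def2-SVP in the gas phase that comes to -36.1 kcal/mol.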